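`CC(=O)c1cc[n:7]cc1.[CH3:4][Br:2]`

Start with the nitrogen. N7 sits in a pyridine ring and carries no group of its own, and the ring carbons on either side of it bear only hydrogen. An acetyl group stands para to N7, on the ring carbon across from it. In the other molecule, C4 bears three hydrogens and Br2. The two molecules are `CC(=O)c1ccncc1` and `CBr`, and the step as drawn is `CC(=O)c1cc[n:7]cc1.[CH3:4][Br:2]>>CC(=O)c1cc[n+:7]([CH3:4])cc1.[Br-:2]`. The left side is neutral. On the right, N7 carries a formal positive charge and holds C4 as a methyl group, while Br2 stands alone as the bromide anion. One bond forms, N7-C4, and one breaks, C4-Br2.

The step drawn here, read from left to right, is a Menshutkin-type alkylation of an azine at nitrogen by an alkyl halide.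

What should the acetyl group do to this step? The forecaster reasoned that the acetyl group would drain density from the nitrogen lone pair through the ring. It thought that N7 should then be a weaker nucleophile and that the forming pyridinium charge should be less well stabilised. The forecaster expected both effects to push the barrier above that of a simple pyridine. The forecaster reasoned that the step should run downhill because the continuum should stabilise the separated charges strongly. It reasoned that the weaker base and a moderately solvated bromide anion should limit the energy released.

How high does the step climb from the complex? For the energies that now enter, unless something else is named, an energy here is an electronic energy at ωB97M-V/def2-TZVP on geometries from B3LYP-D3(BJ)/ma-def2-SVP (with p functions on hydrogen) in a conductor-like polarizable continuum model of acetonitrile, and a barrier is counted from the complex of the two partners; the geometries were optimised in that medium too. The calculation finds a barrier of 17.0 kcal/mol in electronic energy above the complex of the two partners at ωB97M-V/def2-TZVP//B3LYP-D3(BJ)/ma-def2-SVP (with p functions on hydrogen) in a conductor-like polarizable continuum model of acetonitrile. The blind forecast of 24.5 kcal/mol for the barrier in electronic energy above the complex of the two partners at ωB97M-V/def2-TZVP//B3LYP-D3(BJ)/ma-def2-SVP (with p functions on hydrogen) in a conductor-like polarizable continuum model of acetonitrile lies 7.5 kcal/mol over the calculated value.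

What does the motion of the nuclei add to that bare electronic energy? Zero-point energy is the first term to bring in. With that term included, the profile has a barrier of 17.3 kcal/mol in electronic energy with zero-point energy above the complex of the two partners at ωB97M-V/def2-TZVP//B3LYP-D3(BJ)/ma-def2-SVP (with p functions on hydrogen) in a conductor-like polarizable continuum model of acetonitrile. The enthalpy profile shows a barrier of 16.5 kcal/mol in enthalpy above the complex of the two partners at ωB97M-V/def2-TZVP//B3LYP-D3(BJ)/ma-def2-SVP (with p functions on hydrogen) in a conductor-like polarizable continuum model of acetonitrile.

Which number belongs to the rate? The quantity that enters the rate constant of a step is the gap between the transition state and the state it starts from, with the thermal terms of both counted at a fixed temperature. In the harmonic treatment, the profile has a barrier of 21.1 kcal/mol in free energy (harmonic, 1 atm) above the complex of the two partners at ωB97M-V/def2-TZVP//B3LYP-D3(BJ)/ma-def2-SVP (with p functions on hydrogen) in a conductor-like polarizable continuum model of acetonitrile. Going from electronic energy to free energy (harmonic, 1 atm) at B3LYP-D3(BJ)/ma-def2-SVP (with p functions on hydrogen) in a conductor-like polarizable continuum model of acetonitrile raises the barrier, counted from the complex of the two partners, by 4.1 kcal/mol.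

How much hangs on the low vibrational modes? These modes can be handled in a second way. With the low modes after Grimme, the profile has a barrier of 19.1 kcal/mol in free energy (low modes after Grimme, 1 atm) above the complex of the two partners at ωB97M-V/def2-TZVP//B3LYP-D3(BJ)/ma-def2-SVP (with p functions on hydrogen) in a conductor-like polarizable continuum model of acetonitrile. Going from electronic energy to free energy (low modes after Grimme, 1 atm) at B3LYP-D3(BJ)/ma-def2-SVP (with p functions on hydrogen) in a conductor-like polarizable continuum model of acetonitrile raises the barrier, counted from the complex of the two partners, by 2.1 kcal/mol.

The last choice is the standard state, a pressure so far and a concentration now. At the molar standard state, the calculation has a barrier of 21.1 kcal/mol in free energy (harmonic, 1 M) above the complex of the two partners at ωB97M-V/def2-TZVP//B3LYP-D3(BJ)/ma-def2-SVP (with p functions on hydrogen) in a conductor-like polarizable continuum model of acetonitrile and a barrier of 19.1 kcal/mol in free energy (low modes after Grimme, 1 M) above the complex of the two partners at ωB97M-V/def2-TZVP//B3LYP-D3(BJ)/ma-def2-SVP (with p functions on hydrogen) in a conductor-like polarizable continuum model of acetonitrile.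

Where does the step lead? The path ends with a reaction energy in electronic energy between the minima at the two ends of the path at ωB97M-V/def2-TZVP//B3LYP-D3(BJ)/ma-def2-SVP (with p functions on hydrogen) in a conductor-like polarizable continuum model of acetonitrile that comes to -17.3 kcal/mol. Beside it stands a reaction energy in electronic energy between the minima at the two ends of the path at B3LYP-D3(BJ)/ma-def2-SVP (with p functions on hydrogen) in a conductor-like polarizable continuum model of acetonitrile that comes to -21.9 kcal/mol. Concerning the end point of the path, the blind forecast of -11.0 kcal/mol for the reaction energy in electronic energy between the minima at the two ends of the path at ωB97M-V/def2-TZVP//B3LYP-D3(BJ)/ma-def2-SVP (with p functions on hydrogen) in a conductor-like polarizable continuum model of acetonitrile lies 6.3 kcal/mol over the calculated value.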